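Start with the ring as drawn. The reactant `N[c:8]1[n:1]o[c:5](N)[cH:3]1` is a five-membered ring in which the ring oxygen sits between N1 and C5. Each of the carbons C8 and C5 carries an amino group, and C3, the carbon between them, carries only a hydrogen. N1 and C5 are not bonded to each other in the reactant; both are bonded to the ring oxygen.

The product `N[C:8]1=[CH:3][C:5]2(N)O[N:1]12` keeps every atom and every substituent. What is new is the bond C5-N1, which forms across the ring. With that bond in place the oxygen, N1 and C5 make up a three-membered ring, and N1, C8, C3 and C5 make up a four-membered ring that shares the new bond with it. In the drawing of the product C8-C3 rises to a double bond, C5 has four single bonds, and N1 is joined by single bonds to C8, to C5 and to the oxygen. The whole change is `N[c:8]1[n:1]o[c:5](N)[cH:3]1>>N[C:8]1=[CH:3][C:5]2(N)O[N:1]12`.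

The saddle point and the minima on both sides of it were optimised at B3LYP-D3(BJ)/def2-SVP, and the other levels were applied as single points to those structures. For the energies, barriers are counted from the minimum at the reactant end of the path; unless something else is named they are given in electronic energy, in the gas phase, at B3LYP-D3(BJ)/def2-SVP.

How high is the climb to this bicyclic product, and how far does the number depend on the level that is named with it? What is the part of the dispersion term in it?

The dispersion term comes first: at B3LYP-D3(BJ)/def2-SVP, in electronic energy, the D3(BJ) dispersion term moves the barrier, counted from the minimum at the reactant end of the path, by 0.4 kcal/mol, which counts as about the same. Next comes the other level: in electronic energy in the gas phase, the change from B3LYP-D3(BJ)/def2-SVP to ωB97M-V/def2-TZVP//B3LYP-D3(BJ)/def2-SVP lowers the barrier, counted from the minimum at the reactant end of the path, by 2.9 kcal/mol.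

Now the barriers themselves, level by level: keeping the structures of the saddle point and of the minima on both sides as B3LYP-D3(BJ)/def2-SVP gave them, the barrier in electronic energy above the minimum at the reactant end of the path in the gas phase is 73.9 kcal/mol at B3LYP-D3(BJ)/def2-SVP, 73.5 kcal/mol at B3LYP/def2-SVP and 71.0 kcal/mol at ωB97M-V/def2-TZVP.

How does the product stand against the reactant? For the geometry's own level the calculation gives a 68.2 kcal/mol reaction energy in electronic energy between the minima at the two ends of the path at B3LYP-D3(BJ)/def2-SVP in the gas phase. With the dispersion term left out it is a 67.7 kcal/mol reaction energy in electronic energy between the minima at the two ends of the path at B3LYP/def2-SVP//B3LYP-D3(BJ)/def2-SVP in the gas phase. The third level yields a 64.3 kcal/mol reaction energy in electronic energy between the minima at the two ends of the path at ωB97M-V/def2-TZVP//B3LYP-D3(BJ)/def2-SVP in the gas phase.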